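How far along its path does the saddle point of this step lie, and does the step go with the others of its class?

Good question, and we can take it slowly, starting with the groups that sit on or next to the reacting atoms in the drawing: `CC(C)(C)[C:7]([N:2](C)[SiH3:8])=[O:4]>>CC(C)(C)/[C:7](=[N:2]\C)[O:4][SiH3:8]`. On the left stands an amide. Its carbonyl carbon, C7, bears a tert-butyl group, is double-bonded to O4 and is single-bonded to N2. N2 has three neighbours: C7, the carbon of a methyl group, and Si8, the silicon of the silyl group. Si8 bears three hydrogens. O4 has C7 as its one neighbour. On the right stands a silyl imidate. C7 still bears the tert-butyl group, N2 still bears the methyl group, and Si8 still bears its three hydrogens, but Si8 is now bonded to O4.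

The step drawn here, read from left to right, is a 1,3-shift of a silyl group from nitrogen to oxygen.

Now let us go through the account bond by bond. N2 and O4 are both joined to C7, so the silyl group passes between two atoms that share one neighbour. Si8-O4 forms. Si8-N2 breaks. N2-C7 rises to a double bond. C7-O4 drops to a single bond. All four of these bonds lie among the four labelled atoms: one forms, one breaks, and two change their order.

Next, read the neighbours again on the right. N2 now has two neighbours, C7 and the methyl carbon. O4 also has two, C7 and Si8. C7 has three neighbours on each side of the arrow, and Si8 has four on each side: its three hydrogens and one atom of the reacting set.

The groups around these atoms stay as they are. The central carbon of the tert-butyl group, with its three methyl groups, is bonded directly to C7, the atom between N2 and O4. The methyl group stays on N2, the atom that gives up the silicon. The drawing puts a formal charge on neither structure. Each side is one neutral molecule, and the two are isomers.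

A bond's progress is the share made of its change in Wiberg bond order from end to end of the path; the energies, electronic, in the gas phase, at B3LYP-D3(BJ)/def2-SVP, count from the minimum at the reactant end of the path. This step's barrier is 11.0 kcal/mol and its reaction energy +5.6 kcal/mol. At the saddle point Si8-O4 measures 1.91 Å (bond order 0.47) and Si8-N2 measures 2.01 Å (bond order 0.47). There the two forming and breaking bonds have come 53% of their way on the mean; in its class, 90 steps computed alike, the median is 50% and eight of ten lie between 47% and 55%: this step lies inside that span. Up to a reaction energy of +4.7 kcal/mol, their median, these steps make up the less uphill half, with saddle points at a median of 49%; the other half at 52%: in this class the bonds have come less far at the saddle points of the less uphill steps; this step is of the more uphill half. Three classes computed alike, in the order of their median reaction energies, each with that median and with the median of how far the bonds have come at its saddle points: 222 steps of the kind a Curtius rearrangement: -47.6 kcal/mol, 34%; 56 steps of the kind a 1,3-dipolar cycloaddition of a nitrile sulfide to a carbonyl group: -23.5 kcal/mol, 32%; this step's own class, 90 steps: +4.7 kcal/mol, 50%. Within 5 points of the median of this step's class: there lie eight of ten or more of its steps, and so much a next step of the class has to allow for; less far the less uphill that next step is. At the more reliable ωB97M-V/def2-TZVP the median reaction energy for the Curtius rearrangement would be about -56 kcal/mol in place of -47.6 kcal/mol. At ωB97M-V/def2-TZVP the median reaction energy for the 1,3-dipolar cycloaddition of a nitrile sulfide to a carbonyl group would be about -36 kcal/mol in place of -23.5 kcal/mol.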